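Step to remember, as drawn: `CC[S:6]([CH2:1][CH3:8])=[N:3]C(=O)c1cccc(Cl)c1>>[CH2:8]=[CH2:1].CC[S:6][NH:3]C(=O)c1cccc(Cl)c1`.

As drawn, from left to right, this step is a syn elimination of a sulfilimine over five centres, the nitrogen taking the beta hydrogen, giving an alkene and a sulfenamide.

Start at sulfur. S6 carries two ethyl groups and N3, and the sulfur-nitrogen link is drawn double on the left. One ethyl group has no labels. The other is the reacting arm: its methylene carbon C1 sits on S6, and its methyl carbon C8 is bonded to C1 and holds H8, the one of its three hydrogens that moves. N3 has no hydrogen on the left. Its other neighbour is a carbonyl carbon, and that carbonyl sits on a benzene ring with a chlorine meta to it, which makes the group on nitrogen a meta-chlorobenzoyl group.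

The right side has two separate molecules. One is ethylene, made of C8 and C1 with two hydrogens each. The other is the sulfenamide: S6 has just two neighbours, the unlabelled ethyl group and N3, the sulfur-nitrogen link is drawn single, and N3 carries the meta-chlorobenzoyl group and a hydrogen.

New on the product side is H8-N3. Gone are H8-C8 and C1-S6: H8 passes from C8 to N3, and C1 leaves S6. C8-C1 rises to a double bond.

All energies are electronic energies in the gas phase; by reaction energy is meant the difference between the separate, relaxed molecules of the two sides; the geometries come from B3LYP-D3(BJ)/def2-SVP and stay the same at both levels.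

This step's reaction energy reads 5.4 kcal/mol at M06-2X/def2-TZVP and 6.5 kcal/mol at ωB97M-V/def2-TZVP; that is a shift of +1.1 kcal/mol.

For this class (95 counted steps), the shift has a median of +1.0 kcal/mol, eight of ten from +0.6 kcal/mol to +1.4 kcal/mol; this step is among those counted and lies inside that span.

For a further step of this class, the estimate of the reaction energy at ωB97M-V/def2-TZVP is the value at M06-2X/def2-TZVP plus 1.0 kcal/mol, give or take 0.4 kcal/mol, that span's farthest reach from its median; the margin tells how well the one level can stand in for the other in this class, not how accurate either is.

This step by the rule: 5.4 kcal/mol plus 1.0 kcal/mol comes to 6.4 kcal/mol; the calculation at ωB97M-V/def2-TZVP has 6.5 kcal/mol, 0.1 kcal/mol away, inside the margin; if the 1.0 kcal/mol is left out, the gap comes to 1.1 kcal/mol.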